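`F[C:9]F.C[C:8](C)=[CH:6]F`

This case can be opened from the drawings alone. The carbon C9 carries two fluorine atoms and no other group, and it has only these two bonds in the reactant. The alkene has two carbons of differing substitution: C8 carries two methyl groups, and C6 carries one fluorine atom and one hydrogen atom. C8 and C6 are joined by the double bond. Fluorine therefore sits on C9 and on C6, and the methyl groups sit on C8 alone.

The reaction as drawn is `F[C:9]F.C[C:8](C)=[CH:6]F>>C[C:8]1(C)[C:9](F)(F)[C@H:6]1F`. As drawn, from left to right, this step is an addition of a singlet carbene to an alkene (cyclopropanation).

The product as drawn holds a three-membered ring, with three fluorine atoms and two methyl groups on it. Two bonds form, C9-C8 and C9-C6, and C8-C6 drops to a single bond. C9 ends up bonded to both alkene carbons, and each group stays on the atom that carried it in the reactants. The product as drawn also has a defined stereocentre at C6.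

What remains open is the course of the path between the drawn ends, and that takes a calculation. This discussion keeps to the one step drawn and to what its path shows. Barriers are counted from the complex of the two partners; unless something else is named they are given in electronic energy, in the gas phase, at B3LYP-D3(BJ)/def2-SVP. Charges are IAO charges and bond orders are Wiberg bond orders in the IAO basis. Along the path the bonds change in one stage.

The atoms to look at along the path are C9, C8 and C6, with the two distances that link C9 to the alkene carbons. In the calculation, the point at 26% of the stretch of the path in which the bonds change has an electronic energy at B3LYP-D3(BJ)/def2-SVP in the gas phase of 3.7 kcal/mol above the complex of the two partners, with 2.65 Å for C9-C8 (bond order 0.19), 2.19 Å for C9-C6 (0.25).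

Where does the transition state lie? The transition state comes at 38% of the stretch of the path in which the bonds change.

How high does it stand? The computed climb to it comes out as a barrier of 4.8 kcal/mol in electronic energy above the complex of the two partners at B3LYP-D3(BJ)/def2-SVP in the gas phase. Beside that stands a barrier of 10.0 kcal/mol in electronic energy above the complex of the two partners at ωB97M-V/def2-TZVP//B3LYP-D3(BJ)/def2-SVP in the gas phase.

How far along their change do C9-C8 and C9-C6 stand at the transition state? At the transition state the two forming bonds stand, on average, at 38% of their change in bond order; under 40% counts as early and over 60% as late, so it is early; the per cent of the stretch measures something else, the place on the way.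

Along the path beyond the transition state, C9 is again the atom to look at: the point at 50% of the stretch of the path in which the bonds change has an electronic energy at B3LYP-D3(BJ)/def2-SVP in the gas phase of 2.9 kcal/mol above the complex of the two partners, with 2.43 Å for C9-C8 (bond order 0.46), 1.76 Å for C9-C6 (0.68).

From the point at 50% of that stretch the energy has 47.1 kcal/mol yet to fall to the minimum at the product end of the path. The calculation gives a reaction energy of -44.2 kcal/mol in electronic energy between the minima at the two ends of the path at B3LYP-D3(BJ)/def2-SVP in the gas phase.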